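Look with me at the groups around the reacting atoms, as you see them drawn in this step: `C[C:4](C)=[O+:9][O-:2].N#CC(C#N)[SH:8]>>C[C:4](C)([O:9][OH:2])[S:8]C(C#N)C#N`. As drawn, from left to right, this step is an addition of the S-H bond of a single thiol molecule across a carbonyl oxide, computed in the gas phase. What do you have on the left? One molecule is the carbonyl oxide: its carbon C4 bears two methyl groups and is double-bonded to O9, which carries a formal plus charge, and the terminal oxygen O2 carries a formal minus charge. And the partner? In the thiol, the sulfur S8 holds the hydrogen H8, and the carbon next to S8 bears two cyano groups. Which bonds are new on the right? There are two: C4-S8 forms, joining the sulfur of the thiol to the carbon of the carbonyl oxide, and O2-H8 forms, placing the hydrogen of the thiol on the terminal oxygen. Which bond is gone? S8-H8 breaks. You also see that C4-O9 drops to a single bond, and the drawing on the right has no formal charges on O9 and O2. The right side holds one uncharged molecule, in which C4 bears a hydroperoxy group ending in O2 and H8, and S8 links C4 to the carbon with the two cyano groups. Throughout this class two molecules become one; everything here is at B3LYP-D3(BJ)/def2-SVP in the gas phase, the geometries and harmonic frequencies too; for both reaction energies the reactant side's energy is taken off the product side's: a difference between the separate, relaxed molecules of the two sides; for the free energies every species is an ideal gas at 1 atm and 298.15 K; the entropy term is minus the temperature times the change of entropy, product side less reactant side, a plus sign for entropy lost. This step has an electronic reaction energy of -43.6 kcal/mol; in free energy it stands at -25.9 kcal/mol: a correction of +17.7 kcal/mol. +13.8 kcal/mol is the entropy term by itself: two freely moving molecules have become one, which trades translation and rotation for vibration; beside the entropy term stands +3.9 kcal/mol of zero-point energy and thermal enthalpy. Leaving the class aside and counting all 30,148 computed steps in which two molecules become one, none larger than 28 non-hydrogen atoms, the corrections have +18.1 kcal/mol as their median, and four in five of them lie from +16.0 kcal/mol to +19.8 kcal/mol; for a similar step of a class not counted here the rule by the count of molecules says: add 18.1 kcal/mol to its electronic reaction energy; margin 2.1 kcal/mol. The margin is too narrow for some kinds of joining, though, whose correction is only about 15 kcal/mol. In this class by itself 92 steps are counted: a median correction of +17.8 kcal/mol, with four in five from +17.0 kcal/mol to +19.1 kcal/mol; the step told here stands inside that range. The class's own rule puts the reaction energy in free energy of a further step of the class at its electronic reaction energy plus 17.8 kcal/mol, margin 1.3 kcal/mol (how far that range reaches from its median: at least four in five of the counted steps stay within that margin); it is the correction's spread that the margin measures: how accurate the reaction energy is at this level is another matter. Worked on this step, the rule by the count of molecules gives -25.5 kcal/mol; the calculation has -25.9 kcal/mol; the two lie 0.4 kcal/mol apart, inside the count's margin of 2.1 kcal/mol. Worked with the class's median, -43.6 kcal/mol plus 17.8 kcal/mol comes to -25.8 kcal/mol, which lies 0.1 kcal/mol from the computed -25.9 kcal/mol, inside the class's margin of 1.3 kcal/mol; here the class's rule comes nearer.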